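`CCCc1ccc[c:2]([N+:9]#[C-:6])c1`

In the reactant, carbon C2 of a benzene ring carries an isocyano group attached through nitrogen: C2 is bonded to N9, N9 bears a formal positive charge, and a triple bond joins N9 to the terminal carbon C6, which bears a formal negative charge. The two ring positions next to C2 carry hydrogen only. An unbranched propyl chain sits meta to C2, with one ring carbon between its point of attachment and C2. C6 has no bond to any atom but N9. The reaction as drawn is `CCCc1ccc[c:2]([N+:9]#[C-:6])c1>>CCCc1ccc[c:2]([C:6]#[N:9])c1`. The step drawn here, read from left to right, is a rearrangement of an isocyanide to a nitrile.

Reading the two sides against each other, C2 is bonded to C6 in the product, C6 remains triply bonded to N9, and N9 is now the terminal atom of a cyano group. The formal charges of the reactant are absent from the product. Two bonds are involved: C2-C6 forms and C2-N9 breaks. The ring, the propyl chain and the carbon-nitrogen triple bond appear on both sides as drawn, and both structures hold the same atoms. What differs is which end of the two-atom unit is attached to C2.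

Several things remain open from the drawing alone. How much energy does the exchange at C2 demand? Does the path cross one maximum or several? Where along the stretch of bond change does the transition state lie? Do C2-C6 and C2-N9 change together, or one after the other? And how do the two ends of the path compare in energy?

For all that follows, the level is B3LYP-D3(BJ)/def2-SVP in the gas phase and the energies are given in electronic energy, unless something else is named; a barrier is counted from the minimum at the reactant end of the path. By bond order is meant the Wiberg bond order in the IAO basis, by charge the IAO charge. The number of maxima comes from the profile as a whole. The path has a single stage.

The quantities to follow are two distances, both measured from C2: one to C6, the atom that arrives, and one to N9, the atom that departs. Each is paired with a bond order. The first look at C2 and its two partners falls on the ascent of the profile. 49% into the stretch of the path in which the bonds change, the electronic energy at B3LYP-D3(BJ)/def2-SVP in the gas phase stands at 39.9 kcal/mol above the minimum at the reactant end of the path; C2-C6 is 1.75 Å long (bond order 0.49), C2-N9 is 1.63 Å long (0.65).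

Next comes the top of the profile, the place asked about above. The transition state lies at 63% of the stretch of the path in which the bonds change. Judged by how far the bond changes have come, the transition state is late. How high that top stands is the next matter. The step carries a 42.1 kcal/mol barrier in electronic energy above the minimum at the reactant end of the path at B3LYP-D3(BJ)/def2-SVP in the gas phase. Beside it stands a 37.1 kcal/mol barrier in electronic energy above the minimum at the reactant end of the path at ωB97M-V/def2-TZVP//B3LYP-D3(BJ)/def2-SVP in the gas phase.

The order of the two changes is read off each bond separately. C2-C6 is half changed at 54% of the stretch of the path in which the bonds change, and C2-N9 is half changed at 57% of that stretch.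

Beyond the top of the profile, C2 and its two partners are read once more by distance and bond order. 77% into the stretch of the path in which the bonds change, the electronic energy at B3LYP-D3(BJ)/def2-SVP in the gas phase stands at 39.1 kcal/mol above the minimum at the reactant end of the path; C2-C6 is 1.57 Å long (bond order 0.83), C2-N9 is 1.96 Å long (0.25). The point at 77% of that stretch is not the path's end: its energy stands 58.4 kcal/mol above the minimum at the product end of the path. The step has a reaction energy of -19.3 kcal/mol in electronic energy between the minima at the two ends of the path at B3LYP-D3(BJ)/def2-SVP in the gas phase.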